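`Clc1ccc([C@@H:7]([C:9]#[CH:5])[O:8][CH:6]=[CH2:4])cc1`

Three groups meet at C7 in `Clc1ccc([C@@H:7]([C:9]#[CH:5])[O:8][CH:6]=[CH2:4])cc1`: an ethynyl group through C9, a vinyloxy group through O8, and a benzene ring with a chlorine para to C7. A single hydrogen completes this centre, which is drawn with a defined configuration. The product as drawn is `Clc1ccc([CH:7]=[C:9]=[CH:5][CH2:4][CH:6]=[O:8])cc1`. As drawn, from left to right, this step is a propargyl Claisen-type [3,3]-sigmatropic rearrangement to an allene.

The ethynyl group ends at C5, a carbon bearing one hydrogen, while C9 bears no hydrogen and is bonded only to C7 and C5. On the oxygen side, O8 links C7 to C6, which carries one hydrogen and is double-bonded to the methylene end C4, a carbon with two hydrogens. Read from end to end, the reacting atoms form an open chain in the reactant: C4, C6, O8, C7, C9, C5. The benzene ring and its chlorine lie outside this chain, and the ring joins it at C7; no bond of the ring changes.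

The two ends of the chain, C4 and C5, are unbonded in the reactant, and C4-C5 forms as a new carbon-carbon bond. Within the chain, O8-C7 breaks. At the saddle point the reacting atoms form a ring of six atoms. Four further bonds change their order. C6-O8 rises to a double bond and C4-C6 drops to a single bond, which gives an aldehyde at C6. C7-C9 rises to a double bond and C9-C5 drops to a double bond, which gives the allene. C7 now bears the benzene ring and one hydrogen and is no longer a stereocentre as drawn, and C5 now bears C4.

The geometries come from B3LYP-D3(BJ)/def2-SVP; the barriers, electronic energies in the gas phase, count from the reactant at its lowest located minimum. Between B3LYP-D3(BJ)/def2-SVP and ωB97M-V/def2-TZVP this step's barrier moves by +6.5 kcal/mol: from 23.6 kcal/mol to 30.1 kcal/mol. Of its class 112 steps are computed alike: for them that move has a median of +4.7 kcal/mol, and eight of ten lie between +4.0 kcal/mol and +6.5 kcal/mol: this step lies at the upper edge of that span. Add the class's median to a barrier at B3LYP-D3(BJ)/def2-SVP: in eight of ten or more of these steps the sum lay within 1.8 kcal/mol of the barrier at ωB97M-V/def2-TZVP; on a next step of the class allow for as much. On this step itself 23.6 kcal/mol with the median added gives 28.3 kcal/mol, 1.8 kcal/mol from the 30.1 kcal/mol at ωB97M-V/def2-TZVP: within that allowance; without the median added the miss is 6.5 kcal/mol; this step is itself among the 112 steps counted.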